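Question: follow the rearrangement of `C[CH:6](C)[N:5]1[CH2:4][CH2:8]1` to `C=NCC(C)C` along its computed path, and say where the transition state lies, in what sequence the bonds change and how high the barrier is.

The reacting atoms C6, N5, C4 and C8 form a ring of four atoms at the transition state. With labels the reaction is `C[CH:6](C)[N:5]1[CH2:4][CH2:8]1>>C[CH:6](C)[CH2:4][N:5]=[CH2:8]`. In the reactant `C[CH:6](C)[N:5]1[CH2:4][CH2:8]1`, N5 sits in a three-membered ring with the two methylene carbons C4 and C8, and it carries the isopropyl group through C6. In the product `C[CH:6](C)[CH2:4][N:5]=[CH2:8]`, C6 is attached to C4, C4 is still attached to N5, and C8 is a terminal methylene group doubly bonded to N5. Reading one structure against the other gives the list of changes. C6-C4 forms. C6-N5 breaks, so the isopropyl group passes from nitrogen to the neighbouring ring carbon. C4-C8 breaks, which opens the small ring. N5-C8 rises to a double bond.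

Three things are open. Where in the course of these changes does the top of the path lie? Does the opening of the ring go along with the shift of the isopropyl group, or does one come ahead of the other? And how high is the climb?

Two conventions are needed for the walk along the path. For the bonds, the charges are IAO charges and the bond orders are of Wiberg's kind, in the IAO basis. For the energies, energies are given in electronic energy at B3LYP-D3(BJ)/def2-SVP in the gas phase, unless something else is named, and a barrier is counted from the minimum at the reactant end of the path.

The walk starts at the reactant end, and the thing to look at there is how C6 stands between the nitrogen it leaves and the carbon it goes to, with the ring bond beside them: at 2% of the stretch of the path in which the bonds change the electronic energy at B3LYP-D3(BJ)/def2-SVP in the gas phase is 67.3 kcal/mol above the minimum at the reactant end of the path, with C6-C4 at 2.27 Å (bond order 0.04), C4-C8 at 1.45 Å (1.02), C6-N5 at 1.80 Å (0.82).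

Where is the top of the path? In the calculation the transition state comes at 37% of the stretch of the path in which the bonds change. Measured another way, judged by how far the bond changes have come, the transition state is central.

Beyond the top, the same three bonds are read again, now with an eye on the ring bond between the two methylene carbons: at 50% of the stretch of the path in which the bonds change the electronic energy at B3LYP-D3(BJ)/def2-SVP in the gas phase is 93.6 kcal/mol above the minimum at the reactant end of the path, with C6-C4 at 1.82 Å (bond order 0.70), C4-C8 at 1.58 Å (0.75), C6-N5 at 2.14 Å (0.17).

What is the sequence for the ring opening? For the migrating group's new bond, along the path C4-C8 lags behind C6-C4. For the bond to nitrogen, along the path C6-N5 changes before C4-C8.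

How high is the climb? The path's own summit corresponds to a 99.4 kcal/mol barrier in electronic energy above the minimum at the reactant end of the path at B3LYP-D3(BJ)/def2-SVP in the gas phase. A single-point energy on the same geometries yields a 97.0 kcal/mol barrier in electronic energy above the minimum at the reactant end of the path at ωB97M-V/def2-TZVP//B3LYP-D3(BJ)/def2-SVP in the gas phase.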